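The groups on and next to the reacting atoms stand in the drawing itself, `C/[N:7]=[N+:5](\C)[N-:9]c1cccc(F)c1.C[C:2]#[CH:8]>>C[N:7]1[N:5](C)[N:9](c2cccc(F)c2)[C:2](C)=[CH:8]1`. The step drawn here, read from left to right, is a 1,3-dipolar cycloaddition of an azimine to an alkyne.

The azimine is a chain of three nitrogen atoms, N7, N5 and N9. N7, at one end of the chain, carries a methyl group. The middle atom, N5, carries a second methyl group and the formal positive charge. N9, at the other end, carries the formal negative charge and a phenyl ring, and that ring bears a fluorine atom meta to N9. The alkyne offers two reacting carbons: C2 carries a methyl group, and C8 is the terminal carbon and carries a hydrogen. Two bonds form, each joining an end of the nitrogen chain to a carbon of the alkyne: N7-C8 and N9-C2. The methyl-bearing nitrogen N7 thereby becomes attached to the hydrogen-bearing carbon C8, and the aryl-bearing nitrogen N9 to the methyl-bearing carbon C2. N7-N5, double in the azimine, drops to a single bond. C8-C2, a triple bond in the alkyne, is a double bond in the product. The product is a five-membered ring that runs N7, N5, N9, C2, C8, and it is drawn with no formal charge on any atom.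

Each barrier stands above the separated molecules; one level serves throughout, B3LYP-D3(BJ)/def2-SVP, and the energies are electronic; nothing was optimised in a solvent model: the gas-phase geometries are kept, and the energy in such a model is computed on them as they are. This step's barrier stands at 11.7 kcal/mol in the gas phase and at 16.0 kcal/mol in a conductor-like polarizable continuum model of acetonitrile; that makes a shift of +4.3 kcal/mol. Taking the 406 counted steps of the class together, this change of medium moves the barrier by +3.6 kcal/mol in the median; +1.4 kcal/mol to +5.9 kcal/mol covers eight of ten steps; this step belongs to those counted and lies within that span. Should a further step of the class come up, add 3.6 kcal/mol to its barrier in the gas phase to estimate the one in the conductor-like model of acetonitrile, plus or minus 2.3 kcal/mol, the span's greatest distance from the median; the margin takes up the spread of the shift: how near a continuum model comes to a real solvent is another matter; more than half of the median shift is margin here (2.3 kcal/mol of 3.6 kcal/mol): the direction carries to a further step, the size much less so. Taking this step as the case, 11.7 kcal/mol plus 3.6 kcal/mol is 15.3 kcal/mol, beside 16.0 kcal/mol computed in the conductor-like model of acetonitrile; the gap, 0.7 kcal/mol, lies inside the margin; the barrier in the gas phase, left as it is, lies 4.3 kcal/mol from the value computed in the conductor-like model of acetonitrile.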